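Notes to self, on what "the barrier" of one saddle point means. In `C[O:4][C:5]Cl`, C5 has just two neighbours: the chlorine and O4, the oxygen of a methoxy group, and no hydrogen sits on it. In `CC(C)C[SiH:6](C)C`, Si6 carries two methyl groups, an isobutyl group and H6. The step as drawn is `C[O:4][C:5]Cl.CC(C)C[SiH:6](C)C>>CC(C)C[Si:6](C)(C)[C@@H:5](Cl)[O:4]C`. The step drawn here, read from left to right, is an insertion of a singlet carbene into the Si-H bond of a hydrosilane. From the drawing, C5-Si6 forms, C5-H6 forms and Si6-H6 breaks, so two bonds form and one breaks.

What is open: how high is the saddle point above the two separated molecules? Where does that number go when the kind of energy changes? Where does it go with another level of theory, and with a continuum around the molecules? And how far down does the product lie?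

The setting, unless another is named: electronic energy, ωB97M-V/def2-TZVP//B3LYP-D3(BJ)/def2-SVP, the gas phase, with a barrier measured from the separated molecules. For the saddle point this means a barrier of 7.9 kcal/mol at ωB97M-V/def2-TZVP//B3LYP-D3(BJ)/def2-SVP in the gas phase, in electronic energy, above the separated molecules.

Now the kinds of energy, one at a time. With zero-point energy in the count, the same saddle point has a barrier of 8.4 kcal/mol at ωB97M-V/def2-TZVP//B3LYP-D3(BJ)/def2-SVP in the gas phase, in electronic energy with zero-point energy, above the separated molecules. For enthalpy, the calculation has a barrier of 8.2 kcal/mol at ωB97M-V/def2-TZVP//B3LYP-D3(BJ)/def2-SVP in the gas phase, in enthalpy, above the separated molecules. Free energy comes next, harmonic first, with a barrier of 20.7 kcal/mol at ωB97M-V/def2-TZVP//B3LYP-D3(BJ)/def2-SVP in the gas phase, in free energy (harmonic, 1 atm), above the separated molecules. The other standard state gives a barrier of 18.8 kcal/mol at ωB97M-V/def2-TZVP//B3LYP-D3(BJ)/def2-SVP in the gas phase, in free energy (harmonic, 1 M), above the separated molecules.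

Reminder on the low modes after Grimme: each vibration's entropy lies between that of a harmonic oscillator and that of a free rotor, the softer the vibration the closer to the rotor, while zero-point energy and enthalpy stay harmonic. Treated this way, the saddle point has a barrier of 21.6 kcal/mol at ωB97M-V/def2-TZVP//B3LYP-D3(BJ)/def2-SVP in the gas phase, in free energy (low modes after Grimme, 1 atm), above the separated molecules. On the other standard state, the entry is a barrier of 19.7 kcal/mol at ωB97M-V/def2-TZVP//B3LYP-D3(BJ)/def2-SVP in the gas phase, in free energy (low modes after Grimme, 1 M), above the separated molecules.

Next, the level of theory, with the geometries kept. One set of structures, the saddle point and the minima on both sides as optimised at B3LYP-D3(BJ)/def2-SVP, gives a barrier in electronic energy above the separated molecules in the gas phase of 5.2 kcal/mol at B3LYP-D3(BJ)/def2-SVP, 6.6 kcal/mol at M06-2X/6-31G(d), 3.9 kcal/mol at PBE0-D3(BJ)/def2-TZVP, 9.2 kcal/mol at ωB97X-D/def2-TZVP and 7.9 kcal/mol at ωB97M-V/def2-TZVP. Taken one by one, in electronic energy in the gas phase, the change from B3LYP-D3(BJ)/def2-SVP to M06-2X/6-31G(d)//B3LYP-D3(BJ)/def2-SVP raises the barrier, counted from the separated molecules, by 1.4 kcal/mol. Likewise, in electronic energy in the gas phase, the change from B3LYP-D3(BJ)/def2-SVP to PBE0-D3(BJ)/def2-TZVP//B3LYP-D3(BJ)/def2-SVP lowers the barrier, counted from the separated molecules, by 1.3 kcal/mol. And in electronic energy in the gas phase, the change from B3LYP-D3(BJ)/def2-SVP to ωB97X-D/def2-TZVP//B3LYP-D3(BJ)/def2-SVP raises the barrier, counted from the separated molecules, by 4.0 kcal/mol.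

The continuum models come last, two for each of two solvents. First, at B3LYP-D3(BJ)/def2-SVP, in electronic energy, a conductor-like polarizable continuum model of acetonitrile in place of the gas phase raises the barrier, counted from the separated molecules, by 3.1 kcal/mol. Second, at B3LYP-D3(BJ)/def2-SVP, in electronic energy, the SMD (solvation model based on density) continuum model of acetonitrile in place of the gas phase raises the barrier, counted from the separated molecules, by 1.8 kcal/mol. Third, at B3LYP-D3(BJ)/def2-SVP, in electronic energy, a conductor-like polarizable continuum model of toluene in place of the gas phase raises the barrier, counted from the separated molecules, by 1.7 kcal/mol. Fourth, at B3LYP-D3(BJ)/def2-SVP, in electronic energy, the SMD (solvation model based on density) continuum model of toluene in place of the gas phase moves the barrier, counted from the separated molecules, by 0.1 kcal/mol: the two values count as about the same.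

The path ends at `C[O:4][C@H:5](Cl)[Si:6](C)(C)CC(C)C`, where C5 holds Si6, the former H6, the chlorine and O4. The step has a -59.0 kcal/mol reaction energy at B3LYP-D3(BJ)/def2-SVP in the gas phase, in electronic energy, between the minima at the two ends of the path. The step has a -57.8 kcal/mol reaction energy at ωB97M-V/def2-TZVP//B3LYP-D3(BJ)/def2-SVP in the gas phase, in electronic energy, between the minima at the two ends of the path.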